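`CC[C:6]#[N+:1][CH2-:4].COC[CH:2]=[CH2:5]`

Two new bonds form in this step: C6-C2, between the carbon that carries the ethyl group and the carbon that carries the methoxymethyl group, and C4-C5, between two methylene ends; in the same step C2-C5 drops to a single bond. The whole change is `CC[C:6]#[N+:1][CH2-:4].COC[CH:2]=[CH2:5]>>CC[C:6]1=[N:1][CH2:4][CH2:5][C@H:2]1COC`. One reactant is `CC[C:6]#[N+:1][CH2-:4]`, a chain of C4, N1 and C6 with an ethyl group at its far end. C4 is a methylene end with two hydrogens and a formal negative charge. N1 bears a formal positive charge and is joined to C6 by a triple bond. C6 has no hydrogen; its one substituent is the ethyl group. The other reactant is `COC[CH:2]=[CH2:5]`, allyl methyl ether, which has a terminal double bond between C2 and C5. C5 is a methylene end with two hydrogens and no substituent. C2 has one hydrogen and the methoxymethyl group, whose ether oxygen lies two bonds from C2.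

The product, `CCC1=NCC[C@H]1COC`, is a neutral five-membered ring of one nitrogen and four carbons, with one double bond in the ring. Going around `CC[C:6]1=[N:1][CH2:4][CH2:5][C@H:2]1COC`, the ring atoms run N1, C4, C5, C2, C6 and back to N1. The ring double bond lies between C6 and N1, and the ethyl group stays on C6. C4 and C5 are neighbouring ring methylenes, each with two hydrogens. C2 keeps its hydrogen and its methoxymethyl group, which stands outside the ring, and it is a stereocentre, drawn with a single configuration. The two substituents end up on adjacent ring carbons, the ethyl group on the carbon of the double bond and the methoxymethyl group on the saturated carbon beside it.

For this reaction's class there is a card, counted over 36 reactions that we computed ourselves; as drawn, each is a 1,3-dipolar cycloaddition of a nitrile ylide to an alkene, and each has a path that joins its two ends; all of them are computed here along the path that bonds the substituted carbon of the alkene to the nitrile carbon of the dipole, and pair a nitrile ylide with a 1,1-disubstituted alkene or a monosubstituted alkene. At ωB97M-V/def2-TZVP//B3LYP-D3(BJ)/def2-SVP in the gas phase, all energies are electronic; a barrier counts from the separated molecules. On the card the middle eight tenths of the barriers run from 0.2 kcal/mol to 10.2 kcal/mol, around a median of 4.7 kcal/mol. The card's test on itself: each member is left out in turn and given the median of the others; the mean absolute error is 3.7 kcal/mol, and 22% of the estimates lie within two kcal/mol. Left out in its turn, this reaction is given 4.6 kcal/mol. Computed for this reaction itself, the barrier is 4.9 kcal/mol. Among the card's barriers this one lies inside the span that holds eight of ten. The estimate is 0.3 kcal/mol too low; this miss is smaller than the card's mean error, 3.7 kcal/mol. At the saddle point, C6-C2 measures 2.39 Å to 2.56 Å in eight of ten of the card's reactions, 2.48 Å by the card's estimate and 2.45 Å in the calculation; C4-C5 measures 2.36 Å to 2.51 Å in eight of ten of the card's reactions, 2.44 Å by the card's estimate and 2.51 Å in the calculation. By how far its bonds have changed, this is an early transition state.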